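Two bonds have to be broken in `O=[N+]([O-])c1cccc([C:2]2=[CH:8][C@H:5]3O[C@@H:1]2[CH:3]=[CH:7]3)c1>>O=[N+]([O-])c1cccc([C:2]#[CH:8])c1.o1[cH:5][cH:7][cH:3][cH:1]1`: C5-C8 and C1-C2. As drawn, from left to right, this step is a retro-Diels-Alder loss of an alkyne from a 7-oxanorbornadiene to a furan. The reactant, `O=[N+]([O-])c1cccc([C:2]2=[CH:8][C@@H:5]3[CH:7]=[CH:3][C@H:1]2O3)c1`, has a bicyclic skeleton with two bridgehead carbons, C1 and C5, each bearing one hydrogen. Three bridges link these bridgeheads: the ring oxygen, the pair C3 and C7, and the pair C2 and C8. C3 and C7 are joined by a double bond, and each carries one hydrogen. C2 and C8 are also joined by a double bond; C8 carries one hydrogen, and C2 carries a benzene ring in place of one. That ring has a nitro group meta to C2, with a formal positive charge on nitrogen and a formal negative charge on one oxygen. The six carbons C1, C2, C8, C5, C7 and C3 form a six-membered ring, and the oxygen bridge divides it into two five-membered rings, one holding C2 and C8, the other holding C3 and C7. C5-C8 and C1-C2 are the single bonds that tie the C2 and C8 pair to the bridgeheads, while both carbon-oxygen bonds remain in place. With these two bonds broken, the pair departs as `[CH:8]#[C:2]c1cccc([N+](=O)[O-])c1`: C2-C8 rises to a triple bond, C2 bears the nitro-substituted benzene ring, and C8 bears its hydrogen. The remaining five-membered ring is `[cH:3]1[cH:7][cH:5]o[cH:1]1`: C5-C7 and C3-C1 each rise to a double bond, C7-C3 drops to a single bond, and C1, C3, C7 and C5 each bear one hydrogen. Electronic energies in the gas phase, barriers from the reactant at its lowest located minimum; both levels on geometries from B3LYP-D3(BJ)/def2-SVP. -1.6 kcal/mol: by so much this step's barrier moves from B3LYP-D3(BJ)/def2-SVP, 34.9 kcal/mol, to B3LYP-D3(BJ)/def2-TZVP, 33.3 kcal/mol. For that change the class's median is -1.6 kcal/mol over 153 steps computed alike; eight of ten lie between -2.4 kcal/mol and -1.2 kcal/mol; this step lies inside that span. A next step of this class computed alike: its barrier at B3LYP-D3(BJ)/def2-SVP plus the class's median, give or take 0.8 kcal/mol, is what to expect at B3LYP-D3(BJ)/def2-TZVP: it held in eight of ten or more of these steps. Held against this step: the sum, 33.3 kcal/mol, lies 0.0 kcal/mol from the barrier at B3LYP-D3(BJ)/def2-TZVP, 33.3 kcal/mol: inside the allowance. On the same geometries the more reliable ωB97M-V/def2-TZVP gives this step a barrier of 41.6 kcal/mol.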